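The forecaster could see the two drawn structures, the bonds that change, the method and the medium, and no number from the calculation. The starting material is `N#C[c:2]1[cH:6][cH:1][o:4][cH:3]1`, a five-membered ring with one oxygen, O4, and a cyano group on C2. The product is the open chain `C#C[C@H](C#N)C=O`. Read with labels, the step is `N#C[c:2]1[cH:3][o:4][cH:1][cH:6]1>>N#C[C@H:2]([CH:3]=[O:4])[C:6]#[CH:1]`. H6 sits on C6 at the start and on C2 at the end, so C6-H6 breaks and C2-H6 forms. The ring opens where O4-C1 breaks. In the drawn product C3 and O4 make up an aldehyde group, C1 and C6 make up a terminal alkyne, and C2 carries the former H6, the cyano group and both of these new groups.

The forecaster reasoned that the hydrogen shift and the ring opening would happen in one motion. It expected this to be costly, since the ring's special stability would be given up, a strong carbon-oxygen bond would have to go, and a hydrogen hopping between neighbouring carbons would pass through a tight three-centre arrangement. The forecaster thought that the cyano group on the receiving carbon would help somewhat, because that carbon should pick up some negative character while the hydrogen crosses. The forecaster judged the open-chain product to lie above the ring in energy, and it reasoned that the transition state would therefore be late. For the geometry it expected the hydrogen to lean toward C2 already, with the new bond the shorter of the two and both stretched beyond their normal lengths.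

Now to the optimised structures, starting with the hydrogen. On the carbon that gives it up, the calculation has C6-H6 measuring 1.09 Å at the reactant end of the path, and then C6-H6 measuring 1.55 Å at the transition state. About this breaking bond, the forecast of 1.42 Å for C6-H6 came out 0.13 Å too short, which counts as a hit. On the receiving side, the saddle point shows C2-H6 measuring 1.17 Å, against C2-H6 measuring 1.11 Å at the product end of the path. The blind forecast of 1.30 Å for C2-H6 at the transition state came out 0.13 Å too long, which counts as a hit.

The ring bond to oxygen is the next thing to look at. The geometry has O4-C1 measuring 1.36 Å at the reactant end of the path and O4-C1 measuring 1.41 Å at the transition state. To put the three bonds on one scale a convention is needed: charges are IAO charges and bond orders are Wiberg bond orders in the IAO basis, at B3LYP-D3(BJ)/def2-SVP. On that scale C2-H6 stands at 72% of its change in bond order at the transition state, and C6-H6 stands at 80% of its change in bond order. For the oxygen bond, O4-C1 stands at 7% of its change in bond order. As for the sequence, along the path C2-H6 changes before O4-C1, and along the path C6-H6 changes before O4-C1. Overall, on average the three forming and breaking bonds stand at 53% of their change in bond order at the transition state. Where the saddle point sits on the path: the blind forecast that the transition state would be late does not hold: the saddle point is central.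

What remains is the cost of getting there. For the energies, barriers are counted from the minimum at the reactant end of the path; unless something else is named they are given in electronic energy, in the gas phase, at ωB97M-V/def2-TZVP//B3LYP-D3(BJ)/def2-SVP. The product end gives a reaction energy in electronic energy between the minima at the two ends of the path at ωB97M-V/def2-TZVP//B3LYP-D3(BJ)/def2-SVP in the gas phase that comes to 44.7 kcal/mol. The climb to the saddle point comes out as a barrier in electronic energy above the minimum at the reactant end of the path at ωB97M-V/def2-TZVP//B3LYP-D3(BJ)/def2-SVP in the gas phase that comes to 95.6 kcal/mol. On that height, the blind forecast of 70.0 kcal/mol for the barrier in electronic energy above the minimum at the reactant end of the path at ωB97M-V/def2-TZVP//B3LYP-D3(BJ)/def2-SVP in the gas phase came out 25.6 kcal/mol too low.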